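`FC(F)[c:4]1[cH:7]cc[c:10]([O:8][CH2:3][CH:6]=[CH2:5])[cH:11]1`

Before any number is trusted, the bonds have to be named. C11-C5 forms, and O8-C3 breaks. That is what the drawn structures demand when the allyl aryl ether `FC(F)[c:4]1[cH:7]cc[c:10]([O:8][CH2:3][CH:6]=[CH2:5])[cH:11]1` turns into the cyclohexadienone `FC(F)[C:4]1=[CH:7]C=C[C:10](=[O:8])[C@@H:11]1[CH2:5][CH:6]=[CH2:3]`.

The rest can be read off the same drawings. O8 sits on the ring carbon C10, and C11 is the ring carbon between C10 and C4, the atom that bears the difluoromethyl group. The allyl chain runs from C3 through C6 to C5. In the product C10-O8 rises to a double bond, C3-C6 rises to a double bond, and C6-C5 drops to a single bond. C11 ends with four single bonds and becomes a stereocentre. Six atoms, O8, C3, C6, C5, C11 and C10, make up the ring of the transition state, which the calculation finds as a boat; C4 and C7 lie outside that ring.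

What has to be known? Where on the path does the transition state lie? How high is the barrier? Do the two bonds change side by side, or one after the other? None of this can be read from a drawing, and each needs its own number.

Two conventions come ahead of the numbers. For the energies, what follows is electronic energy at B3LYP-D3(BJ)/def2-SVP in the gas phase wherever nothing else is named, with each barrier counted from the minimum at the reactant end of the path. For the bonds, charges are IAO charges and bond orders are Wiberg bond orders in the IAO basis.

The place to look is the pair of contacts at the two ends of the allyl chain, the oxygen end at C3 and the carbon end at C5. In the middle of the stretch, at 50% of the stretch of the path in which the bonds change the electronic energy at B3LYP-D3(BJ)/def2-SVP in the gas phase is 35.4 kcal/mol above the minimum at the reactant end of the path, with C11-C5 at 2.32 Å (bond order 0.28), O8-C3 at 2.14 Å (0.31).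

Is that the top of the path? On this, the transition state comes at 56% of the stretch of the path in which the bonds change. How high is it there? The optimised saddle point stands for a barrier in electronic energy above the minimum at the reactant end of the path at B3LYP-D3(BJ)/def2-SVP in the gas phase that comes to 35.7 kcal/mol. A sceptic asks whether a second functional on the same geometry tells the same height, and the single-point calculation returns a barrier in electronic energy above the minimum at the reactant end of the path at ωB97M-V/def2-TZVP//B3LYP-D3(BJ)/def2-SVP in the gas phase that comes to 43.4 kcal/mol.

Beyond the top the same two contacts are worth a second look, with the allyl chain now nearer to the ring carbon. Further toward the product, at 74% of the stretch of the path in which the bonds change the electronic energy at B3LYP-D3(BJ)/def2-SVP in the gas phase is 32.8 kcal/mol above the minimum at the reactant end of the path, with C11-C5 at 2.03 Å (bond order 0.59), O8-C3 at 2.38 Å (0.10).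

That leaves the question of sequence, which calls for a measure running over the whole stretch. For the bond to oxygen, O8-C3 reaches half of its change at 37% of the stretch of the path in which the bonds change. For the new carbon-carbon bond, C11-C5 reaches half of its change at 65% of that stretch. As for the sequence, along the path C11-C5 lags behind O8-C3.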